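On seeing `C[C:5]1=[CH:1][C:2](=O)[NH:6]1`, the forecaster thought of a four-membered ring that would come apart into two unsaturated fragments, `C[C:5]#[CH:1]` and `O=[C:2]=[NH:6]`. The drawn structures show what has to happen. The ring is made of C5, C1, C2 and N6. C5 bears the methyl group and is joined to C1 by a double bond. C2 bears the carbonyl oxygen and is joined to N6. The bond C2-C1 breaks, and the bond N6-C5 breaks as well. The electron pairs set free go into the two fragments. C5-C1 rises to a triple bond, and N6-C2 rises to a double bond.

The forecaster reasoned that such a fragmentation would be disfavoured by orbital symmetry if both bonds broke evenly. It therefore expected the two bonds to be stretched to different extents at the saddle point. The forecaster argued that stretching N6-C5 would put positive character on C5, where the methyl group should steady it. It reasoned that the matching negative character on N6 would spread toward the carbonyl oxygen. To the forecaster, C2-C1 would be the less polarisable of the two bonds. The forecaster concluded that N6-C5 should be the more stretched bond, while C2-C1 was expected to have lengthened by a smaller amount. For the energy, the forecaster assumed that opening the small ring and making two stable fragments would release energy, which it thought would pull the saddle point toward the reactant. The forecaster judged that the symmetry penalty and the reorganisation of several pi systems would push the barrier the other way. Weighing the two, the forecaster pictured a transition state that should lie midway between ring and fragments.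

The geometry comes before the energy. In the optimised ring the calculation has C2-C1 at 1.50 Å at the reactant end of the path and N6-C5 at 1.44 Å. At the saddle point the reacting atoms form a ring of four atoms, and the carbon-carbon bond of that ring is found as C2-C1 at 1.74 Å at the transition state. On this distance, the forecast of 1.85 Å for C2-C1 came out 0.11 Å too long, which counts as a hit. The nitrogen-carbon contact of the same structure appears as N6-C5 at 2.31 Å. The forecast of 2.10 Å for N6-C5 came out 0.21 Å too short.

Lengths alone do not say what remains of a bond. A convention is needed for that: the bond orders are of Wiberg's kind, in the IAO basis and the charges are IAO charges, at B3LYP-D3(BJ)/def2-SVP. By this count the saddle point carries a C2-C1 bond order of 0.57 at the transition state and an N6-C5 bond order of 0.19. The two bonds that remain inside the fragments show an N6-C2 bond order of 1.56 and a C5-C1 bond order of 2.23. Expressed as progress, C2-C1 has covered 43% of the way to its product bond order, whereas N6-C5 has covered 83% of the way to its product bond order. On average the two breaking bonds stand at 63% of their change in bond order. Regarding the place of the saddle point along the path, the blind forecast that the transition state would be central does not hold: the transition state is late.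

What remains is the height of the climb. For the energies, energies are given in electronic energy at ωB97M-V/def2-TZVP//B3LYP-D3(BJ)/def2-SVP in the gas phase, unless something else is named, and a barrier is counted from the minimum at the reactant end of the path. The two ends of the path are separated by a reaction energy in electronic energy between the minima at the two ends of the path at ωB97M-V/def2-TZVP//B3LYP-D3(BJ)/def2-SVP in the gas phase that comes to 8.6 kcal/mol. At this level the fragmentation is uphill, so the forecaster's guess that it would release energy does not hold. Opening the ring requires a barrier in electronic energy above the minimum at the reactant end of the path at ωB97M-V/def2-TZVP//B3LYP-D3(BJ)/def2-SVP in the gas phase that comes to 53.9 kcal/mol. As to this height, the blind forecast of 32.0 kcal/mol for the barrier in electronic energy above the minimum at the reactant end of the path at ωB97M-V/def2-TZVP//B3LYP-D3(BJ)/def2-SVP in the gas phase came out 21.9 kcal/mol too low.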